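The groups on the reacting atoms can be read directly from the drawing: `O=[N+]([O-])c1ccc([N:8]=[N+:7]=[N-:3])cc1.FC(F)C[C:1]#[CH:5]>>O=[N+]([O-])c1ccc(-[n:8]2[n:7][n:3][cH:5][c:1]2CC(F)F)cc1`. N8 carries a benzene ring with a nitro group para to the azide. C1 of the alkyne carries a difluoroethyl chain, and C5 carries one hydrogen. The step drawn here, read from left to right, is a 1,3-dipolar cycloaddition of an azide to an alkyne. Two bonds form, N8-C1 and N3-C5. The product is drawn with a five-membered ring of three nitrogens and two carbons.

The forecaster reasoned that the nitro group would draw density from the azide and lower its empty orbitals. It reasoned that this would help the interaction with the filled orbital of the alkyne. It judged that the difluoroethyl group would do little to the frontier orbitals of the alkyne. The forecaster reasoned that neither partner would be strongly polarized toward the other. The forecaster thought that contact between the aryl ring on N8 and the chain on C1 would nudge its estimate of the barrier upward. For the overall change, the forecaster expected the new sigma bonds and the triazole ring to release energy. It thought that loss of the triple bond and contact between the aryl and alkyl groups in the product would reduce that release somewhat.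

Unless the sentence names something else, read every energy as electronic energy at ωB97M-V/def2-TZVP on geometries from B3LYP-D3(BJ)/def2-SVP in the gas phase and every barrier as measured from the separated molecules. For this saddle point the calculation gives a 19.8 kcal/mol barrier at ωB97M-V/def2-TZVP//B3LYP-D3(BJ)/def2-SVP in the gas phase, in electronic energy, above the separated molecules. The blind forecast of 25.0 kcal/mol for the barrier in electronic energy above the separated molecules at ωB97M-V/def2-TZVP//B3LYP-D3(BJ)/def2-SVP in the gas phase was 5.2 kcal/mol too high.

The next question is how the barrier reads across the levels of theory. Level after level on the same structures (the saddle point and the minima on both sides, from B3LYP-D3(BJ)/def2-SVP), the barrier in electronic energy above the separated molecules in the gas phase reads 13.6 kcal/mol at B3LYP-D3(BJ)/def2-SVP, 17.8 kcal/mol at B3LYP/6-31G(d), 11.6 kcal/mol at B3LYP-D3(BJ)/6-31G(d), 17.1 kcal/mol at B3LYP-D3(BJ)/def2-TZVP and 19.8 kcal/mol at ωB97M-V/def2-TZVP. Each level can also be set beside the one that supplied the geometries. Going from B3LYP-D3(BJ)/def2-SVP to B3LYP/6-31G(d)//B3LYP-D3(BJ)/def2-SVP, in electronic energy in the gas phase, raises the barrier, counted from the separated molecules, by 4.2 kcal/mol. Going from B3LYP-D3(BJ)/def2-SVP to B3LYP-D3(BJ)/6-31G(d)//B3LYP-D3(BJ)/def2-SVP, in electronic energy in the gas phase, lowers the barrier, counted from the separated molecules, by 2.0 kcal/mol. Going from B3LYP-D3(BJ)/def2-SVP to B3LYP-D3(BJ)/def2-TZVP//B3LYP-D3(BJ)/def2-SVP, in electronic energy in the gas phase, raises the barrier, counted from the separated molecules, by 3.5 kcal/mol.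

Continuum solvent comes last in this comparison. Going from the gas phase to a conductor-like polarizable continuum model of acetonitrile at B3LYP-D3(BJ)/def2-SVP, in electronic energy, raises the barrier, counted from the separated molecules, by 1.6 kcal/mol. Going from the gas phase to the SMD (solvation model based on density) continuum model of acetonitrile at B3LYP-D3(BJ)/def2-SVP, in electronic energy, moves the barrier, counted from the separated molecules, by 0.4 kcal/mol: the two values count as about the same. Going from the gas phase to a conductor-like polarizable continuum model of toluene at B3LYP-D3(BJ)/def2-SVP, in electronic energy, moves the barrier, counted from the separated molecules, by 0.9 kcal/mol: the two values count as about the same. Going from the gas phase to the SMD (solvation model based on density) continuum model of toluene at B3LYP-D3(BJ)/def2-SVP, in electronic energy, moves the barrier, counted from the separated molecules, by 0.1 kcal/mol: the two values count as about the same.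

What remains is where the step leads. The calculation yields a -64.2 kcal/mol reaction energy at ωB97M-V/def2-TZVP//B3LYP-D3(BJ)/def2-SVP in the gas phase, in electronic energy, between the minima at the two ends of the path. The path shows a -62.8 kcal/mol reaction energy at B3LYP-D3(BJ)/def2-SVP in the gas phase, in electronic energy, between the minima at the two ends of the path. The step carries a -69.5 kcal/mol reaction energy at ωB97M-V/def2-TZVP//B3LYP-D3(BJ)/def2-SVP in the gas phase, in electronic energy, between the separate, relaxed molecules of the two sides. The blind forecast of -62.0 kcal/mol for the reaction energy in electronic energy between the separate, relaxed molecules of the two sides at ωB97M-V/def2-TZVP//B3LYP-D3(BJ)/def2-SVP in the gas phase was 7.5 kcal/mol too high.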